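The 4-methoxyphenyl member: `COc1ccc([C:9]2=[C:7](C#N)[C:2](=[O:1])[C:10](=[O:8])[O:4]2)cc1>>COc1ccc([C:9]([C:7](C#N)=[C:2]=[O:1])=[O:4])cc1.[C-:10]#[O+:8]`

The 4-bromophenyl member: `N#C[C:7]1=[C:9](c2ccc(Br)cc2)[O:4][C:10](=[O:8])[C:2]1=[O:1]>>N#C[C:7]([C:9](c1ccc(Br)cc1)=[O:4])=[C:2]=[O:1].[C-:10]#[O+:8]`

As drawn, from left to right, either reaction is a loss of carbon monoxide from a furan-2,3-dione to an alpha-oxoketene.

The 4-methoxyphenyl member and the 4-bromophenyl member start from the same five-membered ring of one oxygen atom and four carbon atoms, and the atoms of that ring carry the same labels in both. Going round it, O4 is bonded to C9, C9 is double-bonded to C7, C7 is bonded to C2, C2 to C10, and C10 back to O4. C2 bears the carbonyl oxygen O1, C10 bears the carbonyl oxygen O8, and C7 bears a cyano group.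

In both members, two bonds break: O4-C10 and C10-C2. They are the two ring bonds at C10, and no new bond joins atoms that were apart in the reactant. C10 leaves with O8 as carbon monoxide, where C10-O8 is drawn as a triple bond. In the open chain that remains, O4-C9 rises to a double bond, C2-C7 rises to a double bond, and C7-C9 drops to a single bond. That chain is the alpha-oxoketene: C9 is now a ketone carbon bearing O4, and C7 carries the cyano group and is part of the ketene unit that ends in O1.

The one group that is changed stands on C9: 4-methoxyphenyl in one member, 4-bromophenyl in the other. C9 neither gains nor loses a neighbouring atom, and it lies next to O4, one of the two atoms of the first bond named above. The methoxy group or the bromine atom sits on the aryl ring, opposite the ring carbon bonded to C9.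

Two barriers that lie 1.0 kcal/mol or less apart count as too close to call; the energies at both levels rest on the geometries optimised at B3LYP-D3(BJ)/def2-SVP; a barrier means, for both members, the height above the reactant at its lowest located minimum; every barrier below is an electronic energy in the gas phase.

The 4-methoxyphenyl member's barrier stands at 31.9 kcal/mol and the 4-bromophenyl member's at 30.4 kcal/mol at M06-2X/def2-TZVP; the gap is 1.5 kcal/mol, and the lower barrier is the 4-bromophenyl member's.

For the 4-methoxyphenyl member the barrier at ωB97M-V/def2-TZVP is 30.5 kcal/mol, for the 4-bromophenyl member it is 29.1 kcal/mol; the gap is 1.4 kcal/mol, and the lower barrier is the 4-bromophenyl member's.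

The barriers move by -1.4 kcal/mol for the 4-methoxyphenyl member and by -1.3 kcal/mol for the 4-bromophenyl member between M06-2X/def2-TZVP and ωB97M-V/def2-TZVP; the 4-bromophenyl member's barrier less the 4-methoxyphenyl member's makes a gap of -1.5 kcal/mol before the change and of -1.4 kcal/mol after, a move of 0.1 kcal/mol.

With 345 pairs of 238 reactions of this class counted, by size, the median move is 1.2 kcal/mol for a barrier and 0.2 kcal/mol for a gap, and eight gaps of ten move by 0.6 kcal/mol or less; of the 196 pairs whose gap is called at M06-2X/def2-TZVP, the order at ωB97M-V/def2-TZVP is the same in 186, the reverse in none and too close to call in 10; this pair is one of those counted.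

When a further pair of the class is taken up, the estimate of the gap at ωB97M-V/def2-TZVP is the gap at M06-2X/def2-TZVP, to within 0.6 kcal/mol in eight cases of ten; the barriers themselves move at least twice as far: 1.2 kcal/mol in the median against 0.2 kcal/mol; none of these numbers says how accurate either level is.

Here the gap moves by 0.1 kcal/mol, which is within the allowance of 0.6 kcal/mol; the 4-bromophenyl member has the lower barrier at M06-2X/def2-TZVP and at ωB97M-V/def2-TZVP alike: the order holds.

How often such an estimate holds was counted on some computed cases of the class; for further cases it may hold less often.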